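`C[S:6]Cc1ccc(Cl)cc1.COC(=O)[CH2:1][Cl:3]`

Two carbon groups flank sulfur S6 in `CSCc1ccc(Cl)cc1`: a methyl group and a benzyl group whose ring has a chlorine opposite the methylene. In `COC(=O)[CH2:1][Cl:3]`, C1 is a methylene carbon that carries Cl3 and the ester group, joined through its carbonyl carbon.

What do the drawn structures say about the change? The reaction reads `C[S:6]Cc1ccc(Cl)cc1.COC(=O)[CH2:1][Cl:3]>>COC(=O)[CH2:1][S@@+:6](C)Cc1ccc(Cl)cc1.[Cl-:3]`. S6-C1 forms and C1-Cl3 breaks. S6 has two carbon neighbours on the left and three on the right, where it carries a positive charge beside a chloride anion. Neither the ring nor the ester group takes part in the bonds that change. The step drawn here, read from left to right, is a bimolecular alkylation of a sulfide by an alkyl halide to a sulfonium salt.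

What should these groups mean for the climb? The forecaster reasoned that the ester group on C1 would lower the transition state by delocalizing the negative charge building on that carbon. The benzyl group and its ring chlorine should reduce the donor strength of S6 slightly. Sulfur should remain an effective nucleophile toward a soft carbon. The forecaster concluded that the barrier would lie below that of a simple primary alkyl chloride.

And the far side of the step? Two neutral molecules become a pair of ions. The forecaster reasoned that a polar medium would stabilize those ions. The forecaster thought the new carbon-sulfur bond would be weaker than the broken carbon-chlorine bond. It expected a reaction energy below zero, since chloride and the sulfonium ion should both be well solvated.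

How high is the barrier in the calculation? What follows is electronic energy at ωB97M-V/def2-TZVP on geometries from B3LYP-D3(BJ)/ma-def2-SVP (with p functions on hydrogen) in a conductor-like polarizable continuum model of acetonitrile wherever nothing else is named, with each barrier counted from the separated molecules; the geometries were optimised in that medium too. For this step the calculation gives a 19.7 kcal/mol barrier in electronic energy above the separated molecules at ωB97M-V/def2-TZVP//B3LYP-D3(BJ)/ma-def2-SVP (with p functions on hydrogen) in a conductor-like polarizable continuum model of acetonitrile. The blind forecast of 21.0 kcal/mol for the barrier in electronic energy above the separated molecules at ωB97M-V/def2-TZVP//B3LYP-D3(BJ)/ma-def2-SVP (with p functions on hydrogen) in a conductor-like polarizable continuum model of acetonitrile was 1.3 kcal/mol too high, which counts as a hit.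

What becomes of that figure when only the level of theory changes? The barrier in electronic energy above the separated molecules in a conductor-like polarizable continuum model of acetonitrile, always with the saddle point and the minima on both sides as optimised at B3LYP-D3(BJ)/ma-def2-SVP (with p functions on hydrogen), comes to 9.8 kcal/mol at B3LYP-D3(BJ)/ma-def2-SVP (with p functions on hydrogen), 11.6 kcal/mol at B3LYP-D3(BJ)/def2-TZVP, 20.0 kcal/mol at M06-2X/def2-TZVP, 20.3 kcal/mol at ωB97X-D/def2-TZVP and 19.7 kcal/mol at ωB97M-V/def2-TZVP.

Where does the step lead? The step comes to a reaction energy of 0.3 kcal/mol in electronic energy between the separate, relaxed molecules of the two sides at ωB97M-V/def2-TZVP//B3LYP-D3(BJ)/ma-def2-SVP (with p functions on hydrogen) in a conductor-like polarizable continuum model of acetonitrile. Turning to the products, the blind forecast of -4.0 kcal/mol for the reaction energy in electronic energy between the separate, relaxed molecules of the two sides at ωB97M-V/def2-TZVP//B3LYP-D3(BJ)/ma-def2-SVP (with p functions on hydrogen) in a conductor-like polarizable continuum model of acetonitrile was 4.3 kcal/mol too low. The path has a reaction energy of -0.1 kcal/mol in electronic energy between the minima at the two ends of the path at ωB97M-V/def2-TZVP//B3LYP-D3(BJ)/ma-def2-SVP (with p functions on hydrogen) in a conductor-like polarizable continuum model of acetonitrile. Its end points also show a reaction energy of -4.3 kcal/mol in electronic energy between the minima at the two ends of the path at B3LYP-D3(BJ)/ma-def2-SVP (with p functions on hydrogen) in a conductor-like polarizable continuum model of acetonitrile.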